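The bonds to be made and broken in `CC(=O)[C:6]#[N+:3][N-:5]C.Fc1cc(F)cc([C:1]#[N:9])c1>>CC(=O)[c:6]1[n:3][n:5](C)[c:1](-c2cc(F)cc(F)c2)[n:9]1` go by its labels: C6-N9 and N5-C1 form, and no bond breaks. As drawn, from left to right, this step is a 1,3-dipolar cycloaddition of a nitrile imine to a cyano group.

What does the nitrile imine bring to these bonds? Its chain of three atoms runs C6, N3, N5. C6 is joined to N3 by a triple bond, and N3 to N5 by a single bond. N3 is drawn with a formal positive charge and N5 with a formal negative charge. N5 also bears a methyl group, and C6 bears an acetyl group through its carbonyl carbon.

What does the other molecule bring? It is a benzonitrile whose cyano group is the triple bond N9-C1. N9 is the terminal atom and carries nothing else. C1 is attached to a phenyl ring with two fluorine atoms, each meta to the ring carbon that holds C1.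

What ring do the two new bonds close? A triazole of five atoms, in the order C6, N3, N5, C1, N9. C6-N3 and N9-C1, both triple in the reactants, are ring bonds in this product, and N3 and N5 carry no formal charge in it.

The zero of every barrier is the separated molecules; the barriers told here are electronic energies, all at B3LYP-D3(BJ)/def2-SVP; the geometries are those optimised in the gas phase, and a solvent model enters by single-point energies on them. In the gas phase this step's barrier is 2.0 kcal/mol; in a conductor-like polarizable continuum model of toluene it is 4.4 kcal/mol; the shift with the change of medium is +2.4 kcal/mol. Across the 48 steps counted in this class, the shift of the barrier has +2.1 kcal/mol as its median and +1.2 kcal/mol to +2.6 kcal/mol as the span of eight in ten; this step, itself counted, lies within that span. Turning to a further step of this class, the class's rule gives that step's barrier in the conductor-like model of toluene as the one in the gas phase plus 2.1 kcal/mol, plus or minus 0.9 kcal/mol, the farthest that the span runs from its median; such a margin leaves the continuum model's own error aside. For the step at hand, 2.0 kcal/mol plus 2.1 kcal/mol gives 4.1 kcal/mol; the barrier computed in the conductor-like model of toluene is 4.4 kcal/mol, so that 0.3 kcal/mol lies between the two, inside the margin; the barrier in the gas phase, left as it is, lies 2.4 kcal/mol from the value computed in the conductor-like model of toluene.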